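Two bonds have to be made in `Fc1cccc([C:9]#[N+:2][O-:6])c1.N#C[C:4]#[C:7]C#N>>N#C[c:4]1[c:9](-c2cccc(F)c2)[n:2][o:6][c:7]1C#N`: C9-C4 and O6-C7. No bond has to be broken as drawn. C9-N2 and C4-C7 are drawn triple in the reactants, and both stand in the ring of the product. In the fluorinated reactant, C9 carries the benzene ring and is joined to N2, which is joined to O6; N2 bears a formal positive charge and O6 a formal negative one. In the other reactant, C4 and C7 each carry a cyano group. With C9-C4 and O6-C7 in place, the atoms C4, C9, N2, O6 and C7 make up a ring of five atoms.

As drawn, from left to right, this step is a 1,3-dipolar cycloaddition of a nitrile oxide to an alkyne.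

At the saddle point the five reacting atoms form a ring. This structure and the minima on both sides were optimised at B3LYP-D3(BJ)/def2-SVP in gas phase, and every other level here is a single point on those structures. What does a change of level do to the barrier? How high is the barrier at each level? What reaction energy does each level give? The level is B3LYP-D3(BJ)/def2-SVP in the gas phase, the energies are given in electronic energy and a barrier is counted from the separated molecules, unless something else is named.

The first question concerns the dispersion term. At B3LYP-D3(BJ)/def2-SVP, in electronic energy, the D3(BJ) dispersion term lowers the barrier, counted from the separated molecules, by 7.3 kcal/mol.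

What does the move to PBE0-D3(BJ)/def2-TZVP do, with another name on both sides of the slash? Set against B3LYP-D3(BJ)/def2-SVP, PBE0-D3(BJ)/def2-TZVP//B3LYP-D3(BJ)/def2-SVP moves the barrier, counted from the separated molecules, by 0.8 kcal/mol: the two values count as about the same; both barriers are in electronic energy in the gas phase.

How high, then, is the barrier itself? The calculation starts from a barrier of 8.4 kcal/mol in electronic energy above the separated molecules at B3LYP-D3(BJ)/def2-SVP in the gas phase. Next in the order comes a barrier of 15.7 kcal/mol in electronic energy above the separated molecules at B3LYP/def2-SVP//B3LYP-D3(BJ)/def2-SVP in the gas phase. The third level gives a barrier of 9.2 kcal/mol in electronic energy above the separated molecules at PBE0-D3(BJ)/def2-TZVP//B3LYP-D3(BJ)/def2-SVP in the gas phase.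

What lies between the two sides of the step, with the ring of the product closed? First stands a reaction energy of -74.0 kcal/mol in electronic energy between the separate, relaxed molecules of the two sides at B3LYP-D3(BJ)/def2-SVP in the gas phase. Then comes a reaction energy of -66.7 kcal/mol in electronic energy between the separate, relaxed molecules of the two sides at B3LYP/def2-SVP//B3LYP-D3(BJ)/def2-SVP in the gas phase. The third level gives a reaction energy of -79.7 kcal/mol in electronic energy between the separate, relaxed molecules of the two sides at PBE0-D3(BJ)/def2-TZVP//B3LYP-D3(BJ)/def2-SVP in the gas phase.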